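`COc1ccccc1[C@:2]1(C)[CH2:3][C:9](=O)[O:1]1`

On C2 of the reactant stand a methyl group and a phenyl ring, and that phenyl ring carries a methoxy group on the ring carbon next to the one bonded to C2. C2 has no hydrogen; its other two bonds go to O1 and to C3, and it is the one stereocentre in the drawing. C3 is a plain methylene, with two hydrogens and bonds to C2 and C9. C9 is the carbonyl carbon, with its double-bonded oxygen outside the ring, a single bond to O1 and a single bond to C3. O1 is the ring oxygen, bonded to C2 and C9 and bearing nothing else. The whole step as drawn is `COc1ccccc1[C@:2]1(C)[CH2:3][C:9](=O)[O:1]1>>COc1ccccc1[C:2](C)=[CH2:3].O=[C:9]=[O:1]`. As drawn, from left to right, this step is a loss of carbon dioxide from a beta-lactone ([2+2] cycloreversion to an alkene).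

The reactant has one four-membered ring, made of three carbons and one oxygen. Two bonds of that ring break: C3-C9 breaks and C2-O1 breaks. These two bonds share no atom, and they lie on opposite sides of the ring as drawn. The other two ring bonds stay in place: C3-C2 rises to a double bond, and O1-C9 rises to a double bond. No bond joins atoms that were unbonded in the reactant.

One molecule thus becomes two. The carbon fragment is the alkene `[CH2:3]=[C:2](C)c1ccccc1OC`, in which C2 still bears the methyl group and the methoxy-substituted phenyl ring, and C3 is now a methylene end. The stereocentre at C2 is gone from the drawing of this product. The other fragment is carbon dioxide, `O=[C:9]=[O:1]`, in which C9 holds O1 and the former carbonyl oxygen, each by a double bond. The methyl group, the phenyl ring and the methoxy group take no part in the bond changes as drawn. Every species in the step is neutral, with no formal charge on any atom.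

A bond's progress is the share made of its change in Wiberg bond order from end to end of the path; the energies, electronic, in the gas phase, at B3LYP-D3(BJ)/def2-SVP, count from the minimum at the reactant end of the path. The barrier comes to 27.4 kcal/mol, the reaction energy to -14.1 kcal/mol. The saddle point has C3-C9 at 1.67 Å (bond order 0.70) and C2-O1 at 2.30 Å (bond order 0.13). The 142 steps of its class, computed alike, have a median of 59% for how far the two breaking bonds have come at the saddle point, and eight of ten lie between 57% and 60%; here it is 56% on the mean: this step lies at the lower edge of that span, within a point of its end. Halved at the median of their reaction energies, -14.7 kcal/mol, these steps show a median of 59% at the saddle points of the more downhill half and of 59% in the other half: within a point of each other: in this class the two halves do not part; this step is of the less downhill half. Over 87 classes computed alike the classes' saddle points lie at a median of 27% in the most downhill third of the classes, by their median reaction energies (-107.9 kcal/mol to -31.5 kcal/mol), of 39% in the middle third and of 51% in the third at the uphill end (-9.5 kcal/mol to +39.7 kcal/mol); this step's class, at -14.7 kcal/mol, stands in the middle third; for related steps textbooks know this direction, the more downhill the earlier the saddle point, as the Hammond postulate. In 0 of every 100 steps of this step's class the bond that stands in C3-C9's place is further along at the saddle point than the one in C2-O1's, in 98 the other way round; in 2 the two are level or no call can be made; in this step C2-O1 is the further along. Within 2 points of the median of this step's class: there lie eight of ten or more of its steps, and so much a next step of the class has to allow for. With the geometries unchanged, a better level, ωB97M-V/def2-TZVP, gives this step a barrier of 34.6 kcal/mol.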